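Six atoms carry the whole change in `C[C:7](=[CH2:8])[CH:9](N)[CH:5](C)[NH2:2]`: H2, N2, C5, C9, C7 and C8, which form a ring of six atoms at the saddle point. In the reactant N2 holds H2 and is bonded to C5. C5 is bonded to C9, the carbon that bears the other amino group. C9 is bonded to C7, and C7 is joined to the methylene end C8 by a double bond. The hydrogen H2 passes from the nitrogen to that methylene carbon: H2-N2 breaks and C8-H2 forms. In the same step C9-C5 breaks, so the molecule falls into two fragments. C5-N2 rises to a double bond and gives the imine `[H]/N=C\C`. C7-C9 rises to a double bond while C8-C7 drops to a single bond, which leaves the enamine `C[C:7]([CH3:8])=[CH:9]N`, with C8 now a methyl group.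

The saddle point and the minima on both sides of it were optimised at B3LYP-D3(BJ)/def2-SVP; every other level is a single point on those structures. How high is the barrier at the geometry's own level, and what does each of the other levels give for it? As a convention for what comes next, barriers are counted from the minimum at the reactant end of the path; unless something else is named they are given in electronic energy, in the gas phase, at B3LYP-D3(BJ)/def2-SVP. The climb to the saddle point is then a barrier of 38.3 kcal/mol in electronic energy above the minimum at the reactant end of the path at B3LYP-D3(BJ)/def2-SVP in the gas phase, and the step ends with a reaction energy of 6.9 kcal/mol in electronic energy between the minima at the two ends of the path at B3LYP-D3(BJ)/def2-SVP in the gas phase. What does the dispersion term contribute? With that term left out, the calculation gives a barrier of 39.5 kcal/mol in electronic energy above the minimum at the reactant end of the path at B3LYP/def2-SVP//B3LYP-D3(BJ)/def2-SVP in the gas phase. Stated as a shift, at B3LYP-D3(BJ)/def2-SVP, in electronic energy, the D3(BJ) dispersion term lowers the barrier, counted from the minimum at the reactant end of the path, by 1.3 kcal/mol. The reaction energy belonging to it is a reaction energy of 4.8 kcal/mol in electronic energy between the minima at the two ends of the path at B3LYP/def2-SVP//B3LYP-D3(BJ)/def2-SVP in the gas phase. The remaining level has another functional and another basis set, and here the single points yield a barrier of 48.5 kcal/mol in electronic energy above the minimum at the reactant end of the path at ωB97M-V/def2-TZVP//B3LYP-D3(BJ)/def2-SVP in the gas phase along with a reaction energy of 10.4 kcal/mol in electronic energy between the minima at the two ends of the path at ωB97M-V/def2-TZVP//B3LYP-D3(BJ)/def2-SVP in the gas phase. Against the geometry's own level, in electronic energy in the gas phase, the change from B3LYP-D3(BJ)/def2-SVP to ωB97M-V/def2-TZVP//B3LYP-D3(BJ)/def2-SVP raises the barrier, counted from the minimum at the reactant end of the path, by 10.2 kcal/mol.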